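Have a look at the reaction as drawn, and keep your eye on the groups at the two reacting carbons: `CCO[CH2:2][C:1][N:9](C)C>>CCO/[CH:2]=[CH:1]\[N:9](C)C`. The step drawn here, read from left to right, is a 1,2-shift of hydrogen in a singlet carbene.

What sits on C1 in the reactant `CCO[CH2:2][C:1][N:9](C)C`? Two neighbours and nothing else: C2 and N9. You find no hydrogen on C1, and this two-bonded atom is the carbene carbon. N9 carries two methyl groups, and the whole dimethylamino group stands directly on the carbene carbon. And what sits next door, on C2? Four things: C1, the oxygen of an ethoxy group, and two hydrogens, one of them named H2. So the nitrogen stands right on the carbene carbon, and the ethoxy oxygen stands one carbon away from it. Both structures are neutral as drawn, with no formal charge on any atom, and the two sides of the arrow hold exactly the same atoms.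

Which hydrogen do you watch? H2, the one that moves. Now read across the arrow and ask which bonds change. H2-C2 breaks. H2-C1 forms. C2-C1 rises to a double bond. That gives you the product `CCO/[CH:2]=[CH:1]\[N:9](C)C`: C1 now bears the former H2 and the dimethylamino group, C2 bears the ethoxy group and its one remaining hydrogen, and these two groups are drawn on the same side of the new double bond. What of the bond from C1 to N9? You see it drawn single on both sides of the arrow. The ethyl part of the ethoxy group and the two methyl groups on N9 are drawn the same on both sides as well.

In this class one molecule passes through the saddle point; level, geometries and harmonic frequencies: B3LYP-D3(BJ)/def2-SVP, gas phase; both barriers count from the reactant at its lowest located minimum. The energy that vibrations keep at absolute zero, the zero-point energy, differs between starting point and saddle point: that difference is added. In electronic energy 22.9 kcal/mol, with zero-point energy 20.4 kcal/mol: this reaction's correction comes to -2.5 kcal/mol. In the 117 reactions counted for this class the median correction is -2.0 kcal/mol, four in five from -2.6 kcal/mol to -1.6 kcal/mol. For a further reaction of the class: its electronic barrier less 2.0 kcal/mol, margin 0.6 kcal/mol: enough in at least four of five counted reactions. Here: 22.9 kcal/mol less 2.0 kcal/mol leaves 20.9 kcal/mol, against 20.4 kcal/mol computed: 0.5 kcal/mol apart, inside the margin.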